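`CO/[CH:3]=[CH:5]\[CH:6]=[CH2:7].N#C[C:1]#[C:2]C#N>>CO[C@H:3]1[CH:5]=[CH:6][CH2:7][C:1](C#N)=[C:2]1C#N`

`CC(=O)O/[CH:3]=[CH:5]\[CH:6]=[CH2:7].N#C[C:1]#[C:2]C#N>>CC(=O)O[C@H:3]1[CH:5]=[CH:6][CH2:7][C:1](C#N)=[C:2]1C#N`

The two reactions drawn here belong to one class: read from left to right, each is a Diels-Alder reaction with an alkyne as the dienophile.

The methoxy member and the acetoxy member share their dienophile, dicyanoacetylene, a four-carbon chain with a cyano group on each alkyne carbon, C1 and C2. They also share the carbon skeleton of the other partner, a butadiene whose conjugated chain runs C3, C5, C6, C7, with double bonds at C5-C3 and C7-C6 and a methylene end at C7. The bond changes as drawn are the same in both: two bonds form, C7-C1 and C3-C2, and no bond breaks. C5-C3 drops to a single bond, C7-C6 drops to a single bond, and C6-C5 rises to a double bond; C1-C2, triple in the alkyne, is a double bond in the product. The one group that is changed stands on C3, a terminus of the diene, which takes the new bond to C2. This group is attached to C3 through oxygen, and that oxygen carries a methyl group in the methoxy member and an acetyl group in the acetoxy member. Each product is a ring of six carbon atoms with double bonds at C6-C5 and C1-C2, a cyano group on each of C1 and C2, a methylene at C7, and the methoxy or acetoxy group on C3, now a saturated ring carbon bearing one hydrogen.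

Electronic energy and the level B3LYP-D3(BJ)/def2-SVP apply to every barrier here; one set of geometries, from the gas phase, serves both media; two barriers that lie 1.0 kcal/mol or less apart count as too close to call; a barrier means, for both members, the height above the separated molecules.

The methoxy member comes to a barrier of 9.2 kcal/mol in the gas phase, the acetoxy member to one of 14.2 kcal/mol: the methoxy member has the lower barrier, by 5.0 kcal/mol.

In a conductor-like polarizable continuum model of acetonitrile one finds a barrier of 6.9 kcal/mol for the methoxy member and of 10.9 kcal/mol for the acetoxy member; the methoxy member's is the lower by 4.0 kcal/mol.

The methoxy member's barrier moves by -2.3 kcal/mol from the gas phase to the conductor-like model of acetonitrile, the acetoxy member's by -3.3 kcal/mol; the gap between the two, counted as the acetoxy member's barrier less the methoxy member's, changes from +5.0 kcal/mol to +4.0 kcal/mol, by 1.0 kcal/mol.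

Taking the counted pairs of the class together, 89 pairs of 121 reactions, a single barrier moves by a median of 0.9 kcal/mol, the gap of a pair by a median of 0.4 kcal/mol, signs left aside; eight of ten gaps stay within 0.9 kcal/mol; where the gap is called in the gas phase, in 55 pairs, the order holds in the conductor-like model of acetonitrile in 51, turns in none and is too close to call in 4; the count takes in this pair too.

Where a further pair of the class comes in, the estimate of the gap in the conductor-like model of acetonitrile is the gap in the gas phase, to within 0.9 kcal/mol in eight cases of ten; a single barrier is another matter: its median move, 0.9 kcal/mol, is at least twice the gap's, 0.4 kcal/mol; none of these numbers says how accurate the continuum model is.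

This pair's gap moves by 1.0 kcal/mol, beyond the allowance of 0.9 kcal/mol; the pair's order holds: the methoxy member has the lower barrier in the gas phase and in the conductor-like model of acetonitrile.

How often such an estimate holds was counted on some computed cases of the class; for further cases it may hold less often.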